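Seeing `c1c(cccc1)C(c1ccccc1)(c1ccc2ccccc2c1)[N:3](C)C.[CH3:5][Br:4]>>c1cccc2cc(C(c3ccccc3)(c3ccccc3)[N+:3](C)([CH3:5])C)ccc12.[Br-:4]`, the forecaster thought of the lone pair on N3 attacking C5 from the back side. As drawn, the step is a halide displacement at carbon by a tertiary amine. N3-C5 forms and C5-Br4 breaks in this step, and the substrate carries on N3 a carbon with two phenyl groups and one naphthyl group.

The forecaster reasoned that two neutral partners would have to separate charge, and it concluded that this would cost energy. Bromide should be a good leaving group, and the methyl carbon should be the easiest kind of carbon to attack. The forecaster judged that the carbon on N3 would resist the pyramidal tightening around that nitrogen, and it expected this resistance to add to the barrier. The aryl rings might offset part of that cost, since they should stabilise the developing positive charge. The forecaster assumed that contact between the bromomethane and these rings would also favour the reactants, and that some of this contact would be lost at the backside geometry. The forecaster inferred a single value for the barrier from these opposing terms. The forecaster expected C5-Br4 to stretch well beyond its normal length, since charge would have to develop on bromine with nothing to stabilise it. The forming N3-C5 bond should be fairly advanced at the transition state, but it should stay slightly long because of the substituent on N3.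

Energies and geometries stem from a neural network potential named OrbMol v2. Numbers mean gas-phase electronic energy, measured from the two partners' complex, save where noted. GFN2-xTB gave both the charges and the Wiberg bond orders.

How high is the step? The computation gives a barrier that comes to 35.1 kcal/mol. The blind forecast of 22.0 kcal/mol for the barrier came out 13.1 kcal/mol too low. The path started from one starting conformer.

What does the saddle point look like around C5? It has an angle N3-C5-Br4 of 177° in the transition structure. Its two changing bonds carry an N3-C5 bond order of 0.42 in the transition structure and a C5-Br4 bond order of 0.51.

Now the bond to bromine. The reactant side has C5-Br4 of length 1.94 Å in the path's first minimum, and the saddle point has C5-Br4 at 2.52 Å at the saddle. The guess of 2.47 Å for C5-Br4 came out 0.05 Å too short.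

The new bond comes next. The product shows N3-C5 measuring 1.51 Å at the product end, and the saddle point shows an N3-C5 distance of 1.93 Å at the saddle. The guess of 2.08 Å for N3-C5 was 0.15 Å too long. The potential aims to copy ωB97M-V with def2-TZVPD.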